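Bonds to make and break in `C=C[C:6]#[N+:3][O-:2].CC[C:7]#[C:5]C(=O)OC>>C=C[c:6]1[n:3][o:2][c:5](C(=O)OC)[c:7]1CC`: C6-C7 and O2-C5 form, nothing breaks outright, and N3-O2, C6-N3 and C7-C5 remain links between the same atoms.

Left side, atom by atom. One partner is a nitrile oxide carrying a vinyl group: a chain of C6, N3 and O2, with C6 triple-bonded to N3, a formal plus on N3 and a formal minus on O2. C6 bears the vinyl group. The other partner is an alkyne, with C7 triple-bonded to C5. C7 bears an ethyl group and C5 bears a methyl ester group. The chain has C6 and O2 as its ends and the alkyne offers C7 and C5, so each end has an atom to reach: C6 goes to C7, and O2 goes to C5. Note the orientation: the oxygen end lands on the carbon with the ester group, and the carbon with the vinyl group lands on the carbon with the ethyl group.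

Right side. The product is an isoxazole, a five-membered ring that runs C6, N3, O2, C5, C7 and back to C6. All five ring atoms are labelled ones, three from the nitrile oxide and two from the alkyne. N3 and O2 stay bonded to each other, so the ring has a nitrogen next to an oxygen. The formal charges on N3 and O2 are gone in the drawn product. C6-N3 and C7-C5 are drawn triple on the left and as ring bonds on the right. The vinyl, ethyl and ester groups stay on the carbons that bore them: vinyl on C6, ethyl on C7, ester on C5.

There is one saddle point to look at, and there the reacting atoms form a ring of five atoms. What remains is its height.

Energies are electronic, at B3LYP-D3(BJ)/def2-SVP; the barrier is counted from the complex of the two partners; each number in a solvent rests on single points at the gas-phase geometries and is set against the gas phase; 0.5 kcal/mol or less counts as about the same. For this step the calculation finds a barrier of 19.3 kcal/mol in the gas phase. In acetonitrile the conductor-like model lowers the barrier by 0.5 kcal/mol and SMD lowers it by 0.1 kcal/mol: both count as about the same as in the gas phase. In toluene the conductor-like model lowers the barrier by 0.3 kcal/mol and SMD raises it by 0.5 kcal/mol: both count as about the same as in the gas phase. Between the two solvents in the conductor-like model the barrier differs by 0.2 kcal/mol, which counts as about the same. The charges are IAO charges. The labelled atoms are O2, N3 and C6 of the nitrile oxide and C5 and C7 of the alkyne; at them C6-C7 and O2-C5 are the new bonds, and N3-O2, C6-N3 and C7-C5 are the bonds that give up bond order. Signs aside, the labelled atoms bear 0.17 e less charge at the transition state than at the reactant end of the path. Take 100 steps computed alike whose labelled atoms bear over 0.10 e less charge, signs aside, at the transition state: acetonitrile in the conductor-like model lowers the barrier in 31 of them, leaves it about the same in 36 and raises it in 33; this step is among the 36 with about the same barrier; in SMD acetonitrile leaves this step's barrier about the same.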